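`COC(=O)[N-:1][N+:4](C)=[CH2:9].C[CH:2]=[CH2:8]`

Notes on this pair, starting from the drawings. Both members use the same dipole, `[CH2:9]=[N+:4](C)[N-:1]C(=O)OC`. N1 carries the formal minus charge and a methoxycarbonyl group, N4 carries the formal plus charge and a methyl group, and C9 is a methylene end double-bonded to N4. In the alkene partner, C8 is the methylene end and C2 is the substituted carbon. The methyl member uses `[CH2:8]=[CH:2]C` and the formyl member uses `[CH2:8]=[CH:2]C=O`. The group on C2 is the one thing that varies. C9-C8 forms and N1-C2 forms, closing the ring of `COC(=O)[N:1]1[C@H:2](C)[CH2:8][CH2:9][N:4]1C`. So the varied group sits right on an atom that gains a bond, and C8 lies one bond further off.

From these structures the forecaster reasoned that the formyl group would conjugate with the alkene and lower its empty orbital. It reasoned that the methyl group would offer no such acceptor and that the orbital gap would be larger. The forecaster concluded that the formyl member should have the lower barrier, and it judged the margin by what swapping an unactivated alkene for a conjugated acceptor should bring.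

The level is ωB97M-V/def2-TZVP//B3LYP-D3(BJ)/def2-SVP in the gas phase and the energies are given in electronic energy, unless something else is named; a barrier is counted from the separated molecules. The members are compared by their endo transition states, and the exo ones are left out. Concerning the order of the two members, the blind forecast that the formyl member would have the lower barrier holds: the barrier in electronic energy above the separated molecules at ωB97M-V/def2-TZVP//B3LYP-D3(BJ)/def2-SVP in the gas phase for the methyl member, 6.5 kcal/mol, is higher than that for the formyl member, 1.8 kcal/mol. The blind forecast of 6.0 kcal/mol for the gap by which the formyl member would lie below the other, both barriers taken in electronic energy above the separated molecules at ωB97M-V/def2-TZVP//B3LYP-D3(BJ)/def2-SVP in the gas phase, came out 1.3 kcal/mol too large, which counts as a hit. In the calculation, the barrier in electronic energy above the separated molecules at ωB97M-V/def2-TZVP//B3LYP-D3(BJ)/def2-SVP in the gas phase of the formyl member lies 4.7 kcal/mol below that of the methyl member. For comparison, the barrier in electronic energy above the separated molecules at B3LYP-D3(BJ)/def2-SVP in the gas phase for the methyl member, 0.7 kcal/mol, is higher than that for the formyl member, -5.7 kcal/mol.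

Now the transition states, one bond at a time. Charges are IAO charges and bond orders are Wiberg bond orders in the IAO basis, at B3LYP-D3(BJ)/def2-SVP. The transition state is early in both members. The group was changed on C2, and C2 is where N1-C2 forms. The thing to ask is how that bond stands beside C9-C8. At the transition state of the formyl member, N1-C2 is less advanced than C9-C8. Next, how evenly the two forming bonds share the change: the synchronicity at the transition state of the formyl member, 0.65, is smaller than that at the transition state of the methyl member, 0.85. Beyond that, the two members are about the same in the mean share of their change in bond order that the two forming bonds have made and the charge on C9, all at the transition state.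

At the end of the step, the reaction energy in electronic energy between the separate, relaxed molecules of the two sides at ωB97M-V/def2-TZVP//B3LYP-D3(BJ)/def2-SVP in the gas phase for the methyl member, -52.6 kcal/mol, is lower than that for the formyl member, -51.2 kcal/mol.

Back to the transition states for the atoms of the alkene and the nitrogen that bonds to it. On the carbon that carries the varied group, the charge on C2 at the transition state of the formyl member, -0.16 e, is more negative than that at the transition state of the methyl member, -0.06 e. At N1, the charge on N1 at the transition state of the formyl member, -0.30 e, is more positive than that at the transition state of the methyl member, -0.33 e. On the other alkene carbon, the charge on C8 at the transition state of the methyl member, -0.34 e, is more negative than that at the transition state of the formyl member, -0.27 e.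

Does the charge on C8 go along with the barrier here?

In this pair the lower barrier in electronic energy above the separated molecules at ωB97M-V/def2-TZVP//B3LYP-D3(BJ)/def2-SVP in the gas phase goes with the less negative charge on C8 at the transition state.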